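`c1c(C)ccc(c1)S(N/N=C/c1[n+]([O-])[n:4]ccc1)(=O)=O.c1cc(ccc1[CH2:7][Br:9])F`

The case turns on two bonds, N4-C7 and C7-Br9, in the step drawn as `c1c(C)ccc(c1)S(N/N=C/c1[n+]([O-])[n:4]ccc1)(=O)=O.c1cc(ccc1[CH2:7][Br:9])F>>c1c(C)ccc(c1)S(=O)(N/N=C/c1ccc[n+:4]([CH2:7]c2ccc(cc2)F)[n+]1[O-])=O.[Br-:9]`. N4-C7 forms and C7-Br9 breaks. The change drawn is a displacement of halide from an alkyl halide by the ring nitrogen of a pyridine-type ring.

The substrate holds a six-membered ring with two adjacent nitrogens. N4 is the one that carries no substituent in the reactant; its ring neighbour bears the oxide oxygen and a formal positive charge. That neighbour is bonded to the ring carbon with the side chain, which runs through a carbon-nitrogen double bond and a nitrogen-nitrogen single bond to a sulfonyl group on a methyl-substituted benzene ring. On the other partner, C7 is a methylene carbon bearing Br9 and a benzene ring with fluorine in the para position. In the product, N4 carries C7 and a formal positive charge of its own, and Br9 stands apart as bromide.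

Several questions remain open. How far apart are the reacting atoms at the transition state, and what angle do they make at C7? How far has each bond changed there? Which partner gives up electrons, and what is the barrier?

The reactant picture has C7-Br9 measuring 1.97 Å at the reactant end. The saddle point shows lengths of 1.87 Å for N4-C7 and 2.71 Å for C7-Br9 at the saddle point, and the product picture has N4-C7 at 1.49 Å at the product end. The same saddle point has an angle N4-C7-Br9 of 159° in the transition structure.

As a measure of how far each bond has changed, the charges and the Wiberg bond orders come from GFN2-xTB. The two reacting bonds carry a bond order of 0.45 for N4-C7 at the transition state and a bond order of 0.33 for C7-Br9. Between the partners, the substrate has given up charge at the saddle point, and the fluorobenzyl bromide has taken up charge at the transition state.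

That leaves the height of the step. For this height, values are gas-phase free energy (298 K and 1 atm, low modes treated after Grimme), counted from the separated molecules, save where noted. Behind both geometries and energies stands a neural network potential, OrbMol v2. The calculation shows a barrier of 46.1 kcal/mol. The path was followed from one initial conformer. The potential mimics ωB97M-V with def2-TZVPD.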